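Take two small molecules and you have a fork in front of you. On one side stands `[CH2:7]=[S+:3][O-:4]`: C7 is the methylene carbon, S3 carries the positive formal charge and O4 the negative one. On the other side stands `c1ccc(C[C:8]#[CH:2])nc1`: C8 is the substituted alkyne carbon, carrying the methylene group that leads to the pyridine ring, and C2 is the terminal alkyne carbon with its hydrogen.

What has to happen? C7 and O4, the two ends of the three-atom unit, each take one of the alkyne carbons, and a five-membered ring closes. Two bonds form on either path, and the question you have to settle is which end goes to which carbon.

Here are your two options. On the substituted carbon at oxygen path, drawn as `[CH2:7]=[S+:3][O-:4].c1ccc(C[C:8]#[CH:2])nc1>>c1ccc(C[C:8]2=[CH:2][CH2:7][S:3][O:4]2)nc1`, C7-C2 forms and O4-C8 forms, and you arrive at `C1=C(Cc2ccccn2)OSC1`. On the substituted carbon at carbon path, drawn as `[CH2:7]=[S+:3][O-:4].c1ccc(C[C:8]#[CH:2])nc1>>c1ccc(C[C:8]2=[CH:2][O:4][S:3][CH2:7]2)nc1`, C7-C8 forms and O4-C2 forms, and you arrive at `[CH:2]1=[C:8](Cc2ccccn2)[CH2:7][S:3][O:4]1`. The names tell you which atom C8 ends up bonded to in the new ring, oxygen or carbon. Both paths have this in common: C7-S3 drops to a single bond, and the alkyne's triple bond becomes the double bond of the ring. At each transition state the reacting atoms form a ring of five atoms.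

What is open, then? How far has each new bond come at its transition state? How high is each barrier? And where do the two transition states part company?

One convention before you look at them: bond orders are Wiberg bond orders in the IAO basis and charges are IAO charges, at B3LYP-D3(BJ)/def2-SVP.

Start with the substituted carbon at oxygen path. The optimised structure has C7-C2 at 2.08 Å and O4-C8 at 2.48 Å at the transition state of the substituted carbon at oxygen path. Which of the two new bonds has come further? C7-C2 is further along than O4-C8 at the transition state of the substituted carbon at oxygen path.

Now turn to the substituted carbon at carbon path, where the optimised structure has C7-C8 at 2.16 Å and O4-C2 at 2.21 Å at the transition state of the substituted carbon at carbon path.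

Where do these saddle points lie on the way from the reactants to the products? The transition state is early in both paths.

How high are the barriers? Energies are given in electronic energy at ωB97M-V/def2-TZVP//B3LYP-D3(BJ)/def2-SVP in the gas phase and a barrier is counted from the separated molecules, unless something else is named. Set the two paths side by side in the calculation, and from the substituted carbon at carbon path to the substituted carbon at oxygen path the barrier in electronic energy above the separated molecules at ωB97M-V/def2-TZVP//B3LYP-D3(BJ)/def2-SVP in the gas phase goes down by 2.2 kcal/mol, from 22.9 kcal/mol to 20.7 kcal/mol. That brings you to the verdict: the substituted carbon at oxygen path is favoured over the substituted carbon at carbon path, of the paths computed.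

What do you see at the level used for the geometries? The barrier in electronic energy above the separated molecules at B3LYP-D3(BJ)/def2-SVP in the gas phase on the substituted carbon at carbon path, 11.8 kcal/mol, is higher than that on the substituted carbon at oxygen path, 8.8 kcal/mol.

And what about the two products? The reaction energy in electronic energy between the separate, relaxed molecules of the two sides at ωB97M-V/def2-TZVP//B3LYP-D3(BJ)/def2-SVP in the gas phase on the substituted carbon at oxygen path, -53.5 kcal/mol, is lower than that on the substituted carbon at carbon path, -51.5 kcal/mol.

Now go back to the transition states and read the charges atom by atom. The alkyne carbons on the substituted carbon at oxygen path carry -0.24 e on C2 at the transition state of the substituted carbon at oxygen path and 0.06 e on C8. Those on the substituted carbon at carbon path carry -0.14 e on C2 at the transition state of the substituted carbon at carbon path and -0.06 e on C8.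

Next, look at the two ends of the three-atom unit. At the carbon end, the charge on C7 at the transition state of the substituted carbon at carbon path, -0.44 e, and that at the transition state of the substituted carbon at oxygen path, -0.43 e, are about the same. At the oxygen end, the charge on O4 at the transition state of the substituted carbon at oxygen path, -0.76 e, is more negative than that at the transition state of the substituted carbon at carbon path, -0.70 e.

Does the charge on O4 at the transition state go along with the barrier in this pair?

In this pair the lower barrier in electronic energy above the separated molecules at ωB97M-V/def2-TZVP//B3LYP-D3(BJ)/def2-SVP in the gas phase goes with the more negative charge on O4 at the transition state.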